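A: Take `FC(F)(F)[C:8](=[N+:9]=[N-:1])/[CH:5]=[N:7]/C(F)(F)F>>FC(F)(F)[c:8]1[n:9][n:1][n:7](C(F)(F)F)[cH:5]1` and name the bonds: N7-N1 forms as the one new bond, and nothing breaks as drawn.

B: What else has to change on the way to the product?

A: N7-C5 and C8-N9 each drop to a single bond and C5-C8 rises to a double bond. The two trifluoromethyl groups stay where they are, one on C8 and one on N7. In the reactant N1 is the end atom of a chain, with a formal negative charge, and N9 next to it carries the formal positive charge. The product's ring has five atoms.

B: As drawn, from left to right, this step is a ring closure of an alpha-diazoimine to a 1,2,3-triazole.

A: Yes, and that is all the drawing gives us.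

B: Where do the structures for the energies come from?

A: The saddle point and the minima on both sides were optimised at B3LYP-D3(BJ)/def2-SVP. Every other level is a single point on those geometries.

B: Then two questions stay open. How high is the barrier for this step at the geometry's own level, and what does each of the other levels give for this saddle point?

A: For the energies, what follows is electronic energy at B3LYP-D3(BJ)/def2-SVP in the gas phase, with each barrier counted from the reactant at its lowest located minimum, wherever nothing else is named. For N7-N1 to close, the calculation finds a barrier that comes to 8.9 kcal/mol above the reactant at its lowest located minimum, in electronic energy at B3LYP-D3(BJ)/def2-SVP in the gas phase.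

B: And the other levels, one at a time?

A: The first single point yields a barrier that comes to 8.7 kcal/mol above the reactant at its lowest located minimum, in electronic energy at B3LYP/6-31G(d)//B3LYP-D3(BJ)/def2-SVP in the gas phase. The next one yields a barrier that comes to 12.1 kcal/mol above the reactant at its lowest located minimum, in electronic energy at M06-2X/6-31G(d)//B3LYP-D3(BJ)/def2-SVP in the gas phase.

B: That leaves two levels.

A: One of them has a barrier that comes to 10.9 kcal/mol above the reactant at its lowest located minimum, in electronic energy at ωB97M-V/def2-TZVP//B3LYP-D3(BJ)/def2-SVP in the gas phase. The other has a barrier that comes to 11.4 kcal/mol above the reactant at its lowest located minimum, in electronic energy at ωB97X-D/def2-TZVP//B3LYP-D3(BJ)/def2-SVP in the gas phase.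

B: Now the reaction energies, in the same order.

A: The geometry's own level comes to a reaction energy of -10.5 kcal/mol between the reactant and the product, each at its lowest located minimum, in electronic energy at B3LYP-D3(BJ)/def2-SVP in the gas phase. The single points start with a reaction energy of -11.0 kcal/mol between the reactant and the product, each at its lowest located minimum, in electronic energy at B3LYP/6-31G(d)//B3LYP-D3(BJ)/def2-SVP in the gas phase. Next stands a reaction energy of -15.4 kcal/mol between the reactant and the product, each at its lowest located minimum, in electronic energy at M06-2X/6-31G(d)//B3LYP-D3(BJ)/def2-SVP in the gas phase. The remaining two are a reaction energy of -14.0 kcal/mol between the reactant and the product, each at its lowest located minimum, in electronic energy at ωB97M-V/def2-TZVP//B3LYP-D3(BJ)/def2-SVP in the gas phase, and a reaction energy of -13.6 kcal/mol between the reactant and the product, each at its lowest located minimum, in electronic energy at ωB97X-D/def2-TZVP//B3LYP-D3(BJ)/def2-SVP in the gas phase.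

B: What separates each barrier from the one at the geometry's own level?

A: Going from B3LYP-D3(BJ)/def2-SVP to B3LYP/6-31G(d)//B3LYP-D3(BJ)/def2-SVP, in electronic energy in the gas phase, moves the barrier, counted from the reactant at its lowest located minimum, by 0.2 kcal/mol: the two values count as about the same.

B: The next level?

A: Going from B3LYP-D3(BJ)/def2-SVP to M06-2X/6-31G(d)//B3LYP-D3(BJ)/def2-SVP, in electronic energy in the gas phase, raises the barrier, counted from the reactant at its lowest located minimum, by 3.2 kcal/mol.

B: And the last two?

A: Going from B3LYP-D3(BJ)/def2-SVP to ωB97M-V/def2-TZVP//B3LYP-D3(BJ)/def2-SVP, in electronic energy in the gas phase, raises the barrier, counted from the reactant at its lowest located minimum, by 2.0 kcal/mol. Going from B3LYP-D3(BJ)/def2-SVP to ωB97X-D/def2-TZVP//B3LYP-D3(BJ)/def2-SVP, in electronic energy in the gas phase, raises the barrier, counted from the reactant at its lowest located minimum, by 2.5 kcal/mol.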